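I begin where the forecaster began, with the structures alone. The reactant is `CC(C)(N)C(C)(C)C(=O)O`, with labels `C[C:2](C)([C:1](=O)O)[C:6](C)(C)[NH2:9]`. The products are `C[C:2](C)=[C:6](C)C` and `[NH2:9][C:1](=O)O`. C2 bears the carboxyl carbon C1. C6, its neighbour, bears the amine nitrogen N9. Each of C2 and C6 also bears two methyl groups.

I fix the bookkeeping. C1-N9 forms. C2-C1 breaks. C6-N9 breaks. C2-C6 rises to a double bond. The reacting atoms are C1, C2, C6 and N9.

Now the forecaster's reasoning. The forecaster pictured these atoms as a small quadrilateral, with the carboxyl carbon partly bonded to both C2 and N9. It reasoned that overlap at the migrating carbon would be poor in so small a ring, so the climb should be costly. The forecaster thought the methyl groups would stabilise the developing double bond and ease the fragmentation. It reasoned that the carboxyl carbon would be electrophilic and would help the nitrogen to attack. The forecaster argued that the hydroxyl substituent would polarise C2-C1 and weaken it slightly. The barrier was expected in the middle of the range that the forecaster assumed for four-centre fragmentations of this kind.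

On the lengths, the forecaster judged the amine nitrogen to be a good nucleophile but a poor leaving group. It therefore expected C6-N9 to be stretched substantially, but not as far as C2-C1. Both breaking bonds should be strongly elongated, and the new bond was expected to be only partly formed. From that the forecaster concluded that the transition state would be central.

I commit to that picture and turn to the calculation.

The energies are electronic energies at B3LYP-D3/TZVP in the gas phase, each side as the set optimised it, each molecule on its own: the energies and the saddle point come from the RGD1 data set, which assigned the saddle point to this reaction with a trained classifier and reports no path followed from it at a DFT level. Ours are the bond orders (Wiberg, IAO basis) and the IAO charges, at B3LYP-D3(BJ)/def2-SVP on the set's geometries.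

I take the geometry before any energy. At the saddle point the reacting atoms form a ring of four atoms. I look at the carbon-carbon bond that breaks, and the optimised structure has a C2-C1 distance of 1.81 Å at the transition state. The forecast of 2.15 Å for C2-C1 was 0.34 Å too long.

Next the carbon-nitrogen bond that breaks. Here I find a C6-N9 distance of 2.14 Å. On this length, the forecast of 2.00 Å for C6-N9 was 0.14 Å too short, which counts as a hit. But the guess that C6-N9 would be stretched less than C2-C1 does not hold.

The new bond completes the ring, with a C1-N9 distance of 1.52 Å.

Lengths are one measure. Bond orders are the other. For the two breaking bonds, the bond order of C2-C1 at the transition state, 0.57, is larger than that of C6-N9, 0.32. The new bond has a bond order of 0.84 for C1-N9 at the transition state, and the bond between the two methyl-bearing carbons has a bond order of 1.19 for C2-C6.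

How far has each bond come? I go through them one by one. C1-N9 has made 71% of its change in bond order. C6-N9 has made 68% of its change in bond order. C2-C1 has made 39% of its change in bond order. I set them in pairs: C1-N9 and C6-N9 are about equally far along at the transition state, and at the transition state, C6-N9 is further along than C2-C1. The spread among them is expressed as a synchronicity of 0.83 at the transition state. On average the three forming and breaking bonds stand at 59% of their change in bond order at the transition state. That brings me to the look of the saddle point as a whole: the blind forecast that the transition state would be central holds: the saddle point is central.

Now the energies. I note the balance of the two sides, which is a 13.2 kcal/mol reaction energy. For the way back the calculation finds a reverse barrier above the separate products that comes to 44.6 kcal/mol. The forward climb is what remains, and it comes out as a barrier above the reactant that comes to 57.8 kcal/mol. The blind forecast of 47.0 kcal/mol for the barrier was 10.8 kcal/mol too low.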